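`C=C[N:9]=[N+:6]=[N-:1].COB(OC)[C:5]#[CH:3]`

A vinyl group sits on N9, the nitrogen at the carbon-bearing end of the azide chain, and a dimethoxyboryl group sits on C5 of the alkyne, in the reaction `C=C[N:9]=[N+:6]=[N-:1].COB(OC)[C:5]#[CH:3]>>C=C[n:9]1[n:6][n:1][c:5](B(OC)OC)[cH:3]1`. The step drawn here, read from left to right, is a 1,3-dipolar cycloaddition of an azide to an alkyne. The azide `C=C[N:9]=[N+:6]=[N-:1]` is a chain of three nitrogens, N9, N6 and N1, with a formal positive charge on the middle atom N6 and a formal negative charge on the terminal atom N1. The alkyne `[CH:3]#[C:5]B(OC)OC` has the triple bond C3-C5, and its terminal atom C3 bears a hydrogen. Two bonds form: N9-C3 joins the vinyl-bearing nitrogen to the hydrogen-bearing carbon, and N1-C5 joins the terminal nitrogen to the boron-bearing carbon. The product `C=C[n:9]1[cH:3][c:5](B(OC)OC)[n:1][n:6]1` holds a new five-membered triazole ring, in which the formal charges on N6 and N1 are gone and the ring atoms N9, C5 and C3 bear the vinyl group, the dimethoxyboryl group and a hydrogen. Barriers from the complex of the two partners, in electronic energy, in the gas phase, on geometries optimised at B3LYP-D3(BJ)/def2-SVP. -0.2 kcal/mol: by so much this step's barrier moves from B3LYP/def2-SVP, 18.5 kcal/mol, to B3LYP-D3(BJ)/def2-SVP, 18.3 kcal/mol. The class's own record, 34 steps computed alike: a median move of -1.1 kcal/mol, eight of ten from -2.0 kcal/mol to -0.1 kcal/mol: this step lies inside that span. A next step of this class computed alike: its barrier at B3LYP/def2-SVP plus the class's median, give or take 1.0 kcal/mol, is what to expect at B3LYP-D3(BJ)/def2-SVP: it held in eight of ten or more of these steps. Taken as it is, this step's barrier at B3LYP/def2-SVP misses the one at B3LYP-D3(BJ)/def2-SVP by 0.2 kcal/mol; the class's median added gives a sum of 17.4 kcal/mol, 0.9 kcal/mol away: within the allowance; on this step the median added makes the miss larger, not smaller. The 34 steps counted include this step.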